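In `N[CH:7]=[O:2].C[CH2:6]OCO>>C[CH:6](OCO)[CH:7](N)[OH:2]` the bonds to be made are C7-C6 and O2-H6, and the bond to be broken is C6-H6. Its class: steps of two public data sets, computed anew, in which bonds between the same elements form, break and change their order in the same pattern.

One partner, `N[CH:7]=[O:2]`, is formamide. C7 is its carbonyl carbon: it carries one hydrogen and an amino group and is doubly bonded to O2, which bears nothing else. The other partner, `C[CH2:6]OCO`, is ethoxymethanol. C6 is the methylene carbon of its ethyl group, and it bears a methyl group, the ether oxygen, H6 and one further hydrogen. Beyond the ether oxygen stands a methylene carbon with a hydroxyl group; these atoms carry no label, and no bond among them changes as drawn.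

Two bonds form in this step and one breaks, and the carbonyl bond changes its order. C6-H6 breaks, and H6 passes to the carbonyl oxygen, where O2-H6 forms. C7-C6 forms between the carbonyl carbon and the carbon that gives up H6. C7-O2 drops to a single bond. At the saddle point the reacting atoms C6, H6, O2 and C7 form a ring of four atoms. Both partners end up in one molecule, and no fragment departs.

The product, `C[CH:6](OCO)[CH:7](N)[OH:2]`, has a new carbon-carbon bond between C6 and C7. C7 now bears a hydroxyl group made of O2 and the former H6, beside its amino group and its hydrogen, and C6 has C7 where H6 stood. Each of these two carbons carries four different groups, and the drawn structures specify no configuration at either.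

Barriers from the separated molecules, in electronic energy, in the gas phase, on geometries optimised at B3LYP-D3(BJ)/def2-SVP. +0.1 kcal/mol: by so much this step's barrier moves from M06-2X/def2-TZVP, 77.6 kcal/mol, to ωB97M-V/def2-TZVP, 77.7 kcal/mol. Of its class 89 steps are computed alike: for them that move has a median of +0.6 kcal/mol, and eight of ten lie between -0.9 kcal/mol and +1.2 kcal/mol: this step lies inside that span. For a next step of this class computed alike: add the class's median to the barrier at M06-2X/def2-TZVP and allow for 1.5 kcal/mol: in eight of ten or more of these steps the sum lay that near the barrier at ωB97M-V/def2-TZVP. On this step itself 77.6 kcal/mol with the median added gives 78.2 kcal/mol, 0.5 kcal/mol from the 77.7 kcal/mol at ωB97M-V/def2-TZVP: within that allowance; without the median added the miss is 0.1 kcal/mol; this step is itself among the 89 steps counted.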